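Notes to self on this step, starting from the drawing: `COC/[CH:4]=[CH:1]/[CH:2]=[CH:7]/CCC[CH:9]=[CH2:6]>>COC[C@H:4]1[CH2:6][C@H:9]2CCC[C@H:7]2[CH:2]=[CH:1]1`. C4 carries the methoxymethyl group, and C7 carries the three-carbon chain that runs on to C9. C1 and C2 sit between them, each with one hydrogen and no other group. The double bonds C1-C4 and C7-C2 are joined through C2-C1. The third double bond, C9-C6, stands at the other end of the chain, and C6 is a terminal methylene. Comparing the two sides, two bonds form: C7-C9 and C4-C6. C2-C1 rises to a double bond, while C7-C2, C1-C4 and C9-C6 each drop to a single bond. The product has a six-membered ring fused to a five-membered ring, and the methoxymethyl group stays on the six-membered ring.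

As drawn, from left to right, this step is an intramolecular Diels-Alder reaction.

The saddle point and the minima on both sides were optimised at B3LYP-D3(BJ)/def2-SVP, and every other level here is a single point on those geometries. At the saddle point the ring fusion is cis. Open questions: how high is the barrier at the level of the geometries, and what is the reaction energy there? What do the other levels give for these two quantities, and which way does each barrier shift, and by how much?

What follows is electronic energy at B3LYP-D3(BJ)/def2-SVP in the gas phase, with each barrier counted from the reactant at its lowest located minimum, wherever nothing else is named. The calculation gives a barrier that comes to 23.6 kcal/mol above the reactant at its lowest located minimum, in electronic energy at B3LYP-D3(BJ)/def2-SVP in the gas phase. For the step as a whole it has a reaction energy that comes to -32.8 kcal/mol between the reactant and the product, each at its lowest located minimum, in electronic energy at B3LYP-D3(BJ)/def2-SVP in the gas phase.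

Now the single points. Two of the remaining levels share their functional and differ in basis set, so I take that pair next. The first of the pair has a barrier that comes to 26.5 kcal/mol above the reactant at its lowest located minimum, in electronic energy at M06-2X/6-311+G(d,p)//B3LYP-D3(BJ)/def2-SVP in the gas phase. Across the whole step it comes with a reaction energy that comes to -35.3 kcal/mol between the reactant and the product, each at its lowest located minimum, in electronic energy at M06-2X/6-311+G(d,p)//B3LYP-D3(BJ)/def2-SVP in the gas phase. Set against B3LYP-D3(BJ)/def2-SVP, M06-2X/6-311+G(d,p)//B3LYP-D3(BJ)/def2-SVP raises the barrier, counted from the reactant at its lowest located minimum, by 2.9 kcal/mol; both barriers are in electronic energy in the gas phase.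

The second of the pair has a barrier that comes to 27.9 kcal/mol above the reactant at its lowest located minimum, in electronic energy at M06-2X/def2-TZVP//B3LYP-D3(BJ)/def2-SVP in the gas phase. For the whole step it has a reaction energy that comes to -33.4 kcal/mol between the reactant and the product, each at its lowest located minimum, in electronic energy at M06-2X/def2-TZVP//B3LYP-D3(BJ)/def2-SVP in the gas phase. Set against B3LYP-D3(BJ)/def2-SVP, M06-2X/def2-TZVP//B3LYP-D3(BJ)/def2-SVP raises the barrier, counted from the reactant at its lowest located minimum, by 4.3 kcal/mol; both barriers are in electronic energy in the gas phase.

The last level keeps the basis set of the optimisation and has another functional. Here the saddle point comes out with a barrier that comes to 27.1 kcal/mol above the reactant at its lowest located minimum, in electronic energy at ωB97X-D/def2-SVP//B3LYP-D3(BJ)/def2-SVP in the gas phase. The two ends of the step stand at a reaction energy that comes to -41.4 kcal/mol between the reactant and the product, each at its lowest located minimum, in electronic energy at ωB97X-D/def2-SVP//B3LYP-D3(BJ)/def2-SVP in the gas phase. Set against B3LYP-D3(BJ)/def2-SVP, ωB97X-D/def2-SVP//B3LYP-D3(BJ)/def2-SVP raises the barrier, counted from the reactant at its lowest located minimum, by 3.5 kcal/mol; both barriers are in electronic energy in the gas phase.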